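`C[Si](C)(C)C/[C:8](=[CH:9]/[N-:1][N+:7]#[C:10]C)[CH3:3]`

On C8 of the reactant sit a trimethylsilylmethyl group and the methyl carbon C3, and on C10 sits a methyl group of its own: `C[Si](C)(C)C/[C:8](=[CH:9]/[N-:1][N+:7]#[C:10]C)[CH3:3]>>C[Si](C)(C)C[C:8](/[CH:9]=[N:1]\[N:7]=[CH:10]\C)=[CH2:3]`.

As drawn, from left to right, this step is a [1,6] shift of hydrogen from a methyl group, cis to the dipole on the far carbon of the vinyl group, to the nitrile carbon of an N-vinyl nitrile imine, giving an azine. This shift is one of two rival steps of this nitrile imine, and this calculation does not show it to beat the other, ring closure to a 4H-pyrazole.

What does the reactant hold between these two carbons? C8 is double-bonded to C9, which carries one hydrogen and is joined to N1. N1 bears the formal negative charge, and N7 bears the formal positive charge. N7 is triply bonded to C10.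

Which bonds change? H3 leaves C3 and passes to C10: H3-C3 breaks and H3-C10 forms. C3-C8 rises to a double bond and C8-C9 drops to a single bond. C9-N1 rises to a double bond, and N7-C10 drops from a triple to a double bond.

What stands at the reacting atoms in the product? C3 is a methylene end with two hydrogens. C10 bears the former H3 beside its methyl group. The product has no formal charges.

Barriers are heights above the reactant at its lowest located minimum; the level is B3LYP-D3(BJ)/def2-SVP throughout, and the kind of energy is electronic; every structure stays as optimised in the gas phase; a solvent model changes the energy alone. This step's barrier is 23.1 kcal/mol in the gas phase and 22.6 kcal/mol in a conductor-like polarizable continuum model of toluene, and the shift is -0.5 kcal/mol. In the class as counted, 99 steps, eight of ten shifts lie from -0.5 kcal/mol to -0.1 kcal/mol, around a median of -0.3 kcal/mol; this step, itself not counted, lies at the lower edge of that span. When a further step of the class is taken up, the estimate of the barrier in the conductor-like model of toluene is the value in the gas phase less 0.3 kcal/mol; the margin on that is 0.2 kcal/mol (so far does the span reach from its median); such a margin leaves the continuum model's own error aside; with 0.2 kcal/mol of margin on 0.3 kcal/mol, eight cases of ten share the sign of the shift, while its size runs from -0.5 kcal/mol to -0.1 kcal/mol: which way is settled, how far is not. On the present step 23.1 kcal/mol less 0.3 kcal/mol comes out at 22.8 kcal/mol; the barrier computed in the conductor-like model of toluene is 22.6 kcal/mol, a distance of 0.2 kcal/mol, inside the margin; had nothing been taken off, 0.5 kcal/mol would lie between the two.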